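`[Pd+:4](<-[OH:3][B-:5]1(OCCO1)[c:6]1ccc(F)cc1)([c:1]1c[nH]c(C)c(-c2ccc(Oc3ccc(OC(F)(F)F)cc3)cc2)c1=O)<-[P:2](C(C)C)(C(C)C)C(C)C`

I start at Pd4. It holds C1 of a pyridone ring, the phosphorus P2 and the hydroxy oxygen O3. I write the step out: `[Pd+:4](<-[OH:3][B-:5]1(OCCO1)[c:6]1ccc(F)cc1)([c:1]1c[nH]c(C)c(-c2ccc(Oc3ccc(OC(F)(F)F)cc3)cc2)c1=O)<-[P:2](C(C)C)(C(C)C)C(C)C>>[Pd:4](<-[P:2](C(C)C)(C(C)C)C(C)C)([c:6]1ccc(cc1)F)(<-[OH:3][B:5]1OCCO1)[c:1]1c[nH]c(c(-c2ccc(Oc3ccc(cc3)OC(F)(F)F)cc2)c1=O)C`. What happens here is the transmetalation of an aryl boronate to palladium. I want numbers for each shape and each energy. Both energies and geometries rest on OrbMol v2, a neural network potential.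

I read the groups one at a time. Next to C1 stands the carbonyl carbon of the ring. The ring also carries a nitrogen with its hydrogen, a methyl group and an aryl ether arm ending in a trifluoromethoxy group. P2 belongs to triisopropylphosphine. O3 also sits on B5. B5 further holds the oxygens of an ethylene glycol ring and C6 of a fluorophenyl group. The drawing puts a plus charge on Pd4 and a minus charge on B5. In the end form neither atom carries a charge. The fluorophenyl group is the one that travels. Pd4-C6 forms and C6-B5 breaks. O3 stays on both boron and palladium in the end form. This is a single step of the cycle, from a complex treated as formed.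

Now I ask what the drawing leaves open. Does C6 already touch Pd4 before anything moves? The drawing leaves it out, but C6 bridges B5 and Pd4 from the start. At the outset the angle Pd4-C6-B5 is 85°, at the top 75°. How far has the transfer gone at the top? Pd4-C6 measures 2.15 Å at the top, against 2.35 Å at the outset and 2.03 Å at the finish. At the outset C6-B5 is 1.64 Å, at the top 2.04 Å. What becomes of boron as its aryl group leaves? B5-O3 is 1.56 Å at the outset, 1.46 Å at the top and 1.39 Å at the finish. At the top the sum of the three oxygen-boron-oxygen angles at B5 comes to 342°; it is 324° at the outset and 360° at the finish. How are the groups arranged around Pd4? At the top C6 stands opposite P2, and O3 opposite C1. What do the other bonds to the metal do? At the top Pd4-P2 comes to 2.30 Å; it is 2.24 Å at the outset and 2.37 Å at the finish. Pd4-C1 keeps the value 1.98 Å from start to end. The potential imitates ωB97M-V/def2-TZVPD.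

What does the passage cost? Barriers count from the starting form, in gas-phase electronic energy, unless said otherwise. I read a 14.0 kcal/mol barrier in electronic energy. The path was followed from one starting conformer. I set beside it 13.6 kcal/mol as the free energy of activation at 298 K (Grimme's treatment of low modes). And where does the step end? The step ends 1.9 kcal/mol above its start in electronic energy. In free energy at 298 K, end minus start is 1.4 kcal/mol. I also note a return barrier of 12.1 kcal/mol in electronic energy.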